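The question is how high the barrier of the step `C[C:2]1=[C:4](c2ccc(C#N)cc2)[O:10][C:5](=[O:8])[C:6]1=[O:1]>>C[C:2]([C:4](c1ccc(C#N)cc1)=[O:10])=[C:6]=[O:1].[C-:5]#[O+:8]` lies, how long its two breaking bonds are at the transition state, and where on the path that transition state stands.

On seeing the structures the forecaster reasoned that C5 would leave the ring with O8 as carbon monoxide. The step drawn here, read from left to right, is a loss of carbon monoxide from a furan-2,3-dione to an alpha-oxoketene.

The reactant is a five-membered ring of C2, C4, O10, C5 and C6. C2 bears a methyl group, and C4 bears a benzene ring with a cyano group at its para position. C5 and C6 are both carbonyl carbons, with O8 on C5 and O1 on C6. Two bonds break, O10-C5 and C5-C6. In the same step C2-C4 drops to a single bond, while O10-C4 and C6-C2 each rise to a double bond and C5-O8 rises to a triple bond. C6 ends as the central ketene carbon, and O10 ends as the ketone oxygen on C4.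

The forecaster reasoned that the stable diatomic product and the conjugated ketene would make the step strongly exothermic. It also reasoned that a closed ring with two conjugated carbonyl groups would still put up a real barrier. The forecaster inferred a figure for that barrier from the ease with which such rings should fragment on heating. The forecaster expected the two cleavages to be unequal. It reasoned that O10-C5 would be the weaker and more polar bond and would break first. That step should turn the ester-like part into a unit resembling carbon monoxide, and C5-C6 should stay partly intact at that stage. The forecaster therefore expected O10-C5 to be stretched considerably at the transition state and C5-C6 to be stretched less. The forecaster judged the transition state to be central, since one bond should be far along and the other only partly broken while the product side should lie strongly downhill.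

The barrier is the first thing to settle. Unless something else is named, an energy here is an electronic energy at B3LYP-D3(BJ)/def2-SVP in the gas phase, and a barrier is counted from the reactant at its lowest located minimum. Energies recomputed on the optimised structures open the answer with a barrier of 33.7 kcal/mol in electronic energy above the reactant at its lowest located minimum at B3LYP/6-31G(d)//B3LYP-D3(BJ)/def2-SVP in the gas phase. Next comes a barrier of 33.0 kcal/mol in electronic energy above the reactant at its lowest located minimum at B3LYP-D3(BJ)/6-31G(d)//B3LYP-D3(BJ)/def2-SVP in the gas phase. A further recomputation on those structures has a barrier of 34.7 kcal/mol in electronic energy above the reactant at its lowest located minimum at ωB97X-D/def2-TZVP//B3LYP-D3(BJ)/def2-SVP in the gas phase. The optimised structures themselves stand at a barrier of 34.9 kcal/mol in electronic energy above the reactant at its lowest located minimum at B3LYP-D3(BJ)/def2-SVP in the gas phase. The blind forecast of 29.0 kcal/mol for the barrier in electronic energy above the reactant at its lowest located minimum at B3LYP-D3(BJ)/def2-SVP in the gas phase lies 5.9 kcal/mol under the calculated value.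

Going from the gas phase to a conductor-like polarizable continuum model of toluene at B3LYP-D3(BJ)/def2-SVP, in electronic energy, raises the barrier, counted from the reactant at its lowest located minimum, by 1.6 kcal/mol. Going from the gas phase to a conductor-like polarizable continuum model of acetonitrile at B3LYP-D3(BJ)/def2-SVP, in electronic energy, raises the barrier, counted from the reactant at its lowest located minimum, by 3.0 kcal/mol.

The geometry of the saddle point comes next. It has a single imaginary frequency of 200i cm-1, and the path has a single stage. The drawn ring starts from an O10-C5 distance of 1.38 Å at the reactant end of the path. The saddle point has an O10-C5 distance of 2.14 Å at the transition state. The forecast of 2.05 Å for O10-C5 is 0.09 Å shorter than the calculated value and counts as a hit.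

The second breaking bond starts from a C5-C6 distance of 1.55 Å at the reactant end of the path. At the saddle point the optimised structure has a C5-C6 distance of 2.14 Å at the transition state. The forecast of 1.75 Å for C5-C6 is 0.39 Å shorter than the calculated value.

How far each bond has come needs a scale, and by bond order is meant the Wiberg bond order in the IAO basis, by charge the IAO charge. The ring oxygen carries a charge of -0.32 e on O10 at the reactant end of the path and then a charge of -0.42 e on O10 at the transition state. The departing carbon carries a charge of 0.47 e on C5 at the reactant end of the path and then a charge of 0.26 e on C5 at the transition state. The future ketene carbon carries a charge of 0.29 e on C6 at the reactant end of the path and then a charge of 0.43 e on C6 at the transition state.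

The departing unit itself shows C5-O8 with a bond order of 2.42. In the fragment that stays behind, the saddle point has O10-C4 with a bond order of 1.59, C6-C2 with a bond order of 1.43 and C6-O1 with a bond order of 1.97. The link between the two old ring carbons stands as C2-C4 with a bond order of 1.18. The bond order of C5-C6 at the transition state, 0.31, is larger than that of O10-C5, 0.20. Of the stretching of the two breaking bonds in the imaginary mode, C5-C6 makes up 65%. Along the path O10-C5 changes before C5-C6. O10-C5 has covered 80% of the way to its product bond order at the transition state. C5-C6 has covered 65% of the way to its product bond order. O10-C5 is further along than C5-C6 at the transition state. The two breaking bonds have made 72% of their change in bond order on average at the transition state. The blind forecast that the transition state would be central does not hold: this is a late transition state.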